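Bonds to make and break in `C[C@@:8]1(CO)[CH:2]=[CH:4][CH2:9]1>>C/[C:8](CO)=[CH:2]/[CH:4]=[CH2:9]`: C8-C9 breaks, C8-C2 rises to a double bond, C4-C9 rises to a double bond, and C2-C4 drops to a single bond. One bond is lost outright. No new pair of atoms gets joined: the other three changes lie between neighbours already bonded in the reactant.

Now the reactant as drawn. It is a cyclobutene, a four-membered carbon ring. Walking round it: C8, C2, C4, C9, and back to C8. C8 carries a methyl group and a hydroxymethyl group, and its four substituents are all different: the methyl, the hydroxymethyl, C2 and C9. It is a stereocentre. C2 and C4 are the two alkene carbons, each with one hydrogen. C9 is the ring methylene.

Cut C8-C9 and the ring becomes an open chain with the same sequence: C8, C2, C4, C9. Two curved arrows cover the bookkeeping. The electron pair of C8-C9 goes to C8-C2, and the second pair of C2-C4 goes to C4-C9. The product is a conjugated diene, with C8-C2 and C4-C9 as its double bonds, joined through C2-C4. C9 ends up as a terminal methylene. C8 has three neighbours now, and the stereocentre is gone. In its place the product has a defined double-bond geometry: across C8-C2, the methyl group and C4 stand on opposite sides, the hydroxymethyl group and C4 on the same side. The methyl and hydroxymethyl groups appear nowhere in the bond list; they ride along on C8. One neutral molecule goes in and one neutral molecule comes out, an isomerisation. The question for these notes: how high is the barrier to this opening?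

Each number in a solvent rests on single points at the gas-phase geometries, in electronic energy at B3LYP-D3(BJ)/def2-SVP, and is set against the gas phase; the barrier is counted from the minimum at the reactant end of the path; up to 0.5 kcal/mol counts as about the same. For this ring opening the calculation finds a barrier of 32.9 kcal/mol in the gas phase. For acetonitrile, the conductor-like model raises the barrier by 0.4 kcal/mol; SMD raises it by 0.7 kcal/mol: the first counts as about the same as in the gas phase. For toluene, the conductor-like model raises the barrier by 0.2 kcal/mol; SMD raises it by 0.4 kcal/mol: both count as about the same as in the gas phase. Acetonitrile and toluene leave the barrier about where the other does, 0.2 kcal/mol apart, both in the conductor-like model. Charges are IAO charges. The labelled atoms are C8, the ring carbon carrying the methyl and hydroxymethyl groups, C2 and C4, the two alkene carbons, and C9, the ring methylene; at them C8-C9 breaks, C8-C2 and C4-C9 rise to double bonds, and C2-C4 drops to a single bond. At the transition state the labelled atoms bear about as much charge, signs aside, as at the reactant end of the path. Take 100 steps computed alike whose labelled atoms bear about as much charge, signs aside, at the transition state: acetonitrile in the conductor-like model lowers the barrier in 51 of them, leaves it about the same in 33 and raises it in 16; this step is among the 33 with about the same barrier; in SMD acetonitrile raises this step's barrier.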